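Which groups sit on the reacting atoms of `[CH:2]#[N+:6][NH-:4].C[C:5](C=O)=[CH2:9]>>C[C@@:5]1(C=O)[NH:4][N:6]=[CH:2][CH2:9]1`? The step drawn here, read from left to right, is a 1,3-dipolar cycloaddition of a nitrile imine to an alkene. Start with the nitrile imine. C2 carries one hydrogen and a triple bond to N6, N6 bears the positive charge, and N4, with its one hydrogen, bears the negative charge. The other partner is an unsaturated aldehyde: C9 is a methylene end, double-bonded to C5, and C5 carries a methyl group and the aldehyde group. What is new on the product side? C2-C9 forms and N4-C5 forms, and these two new bonds close a ring of five atoms: C5, N4, N6, C2 and C9. The product is neutral, with formal charges on neither N6 nor N4. And what is gone? No bond is lost outright, but C2-N6 drops to a double bond and C9-C5 drops to a single bond. C5 now carries four different groups, drawn in one configuration. By reaction energy is meant the difference between the separate, relaxed molecules of the two sides; electronic energies in the gas phase are used throughout; the geometries come from B3LYP-D3(BJ)/def2-SVP and stay the same at both levels. For this step the calculation gives a reaction energy of -59.3 kcal/mol at B3LYP-D3(BJ)/def2-SVP and of -65.4 kcal/mol at ωB97M-V/def2-TZVP, a shift of -6.1 kcal/mol. For this class (323 counted steps), the same change of level shifts the reaction energy by -5.1 kcal/mol in the median, by -6.4 kcal/mol to -2.9 kcal/mol in eight of ten; this step, one of those counted, lies inside that span. For a further step of this class, take 5.1 kcal/mol off its reaction energy at B3LYP-D3(BJ)/def2-SVP to estimate the one at ωB97M-V/def2-TZVP, give or take 2.2 kcal/mol, as far as that span reaches from the median; it is the shift's spread that the margin measures: how near either level comes to the true value is another matter. On this step: -59.3 kcal/mol less 5.1 kcal/mol gives -64.4 kcal/mol, against -65.4 kcal/mol at ωB97M-V/def2-TZVP, 1.0 kcal/mol away, inside the margin.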